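How do the bonds change in `C[CH2:2][CH:9]=O.C[CH:4](N)O>>C[C:4](N)(O)[CH:9]=O.C[CH3:2]`?

Two bonds have to be made, C4-C9 and H4-C2, and two have to be broken, C4-H4 and C2-C9. The steps of one class all share one pattern of changing bonds between the same elements; in this step a carbon-carbon bond forms, a carbon-hydrogen bond forms, a carbon-carbon bond breaks and a carbon-hydrogen bond breaks; the members are steps that start from two molecules, taken from a public data set and computed anew. Membership goes by the changing bonds and by which of them share an atom, not by what else the molecules bear; the largest member has 10 non-hydrogen atoms.

Start with the two molecules. One is propanal, `C[CH2:2][CH:9]=O`: C9 is its aldehyde carbon, double-bonded to oxygen and bearing one hydrogen, and C2 is the methylene carbon joined to it, which carries the methyl group. The other, `C[CH:4](N)O`, has its reacting carbon at C4, which bears a methyl group, an amino group, a hydroxyl group and the hydrogen H4. In this step the aldehyde carbon C9 leaves C2 and attaches to C4, while H4 passes from C4 to C2. At the saddle point C2, C9, C4 and H4 form a ring of four reacting atoms. In the product `C[C:4](N)(O)[CH:9]=O`, C4 now bears the aldehyde group in place of H4, next to its methyl, amino and hydroxyl groups. C2, now bearing the former H4 in place of C9, is a carbon of ethane, `CC`.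

Measured from the separated molecules, the two barriers share one level, B3LYP-D3(BJ)/def2-SVP in the gas phase, which also gave geometries and harmonic frequencies; in this class two molecules meet at the saddle point. No vibration is ever at rest; what all of them keep at absolute zero is the zero-point energy, and its change enters the barrier. This step's barrier: 72.5 kcal/mol in electronic energy, 70.9 kcal/mol with zero-point energy; the correction is -1.6 kcal/mol. Among 85 steps of this class the correction runs from -2.5 kcal/mol to -0.6 kcal/mol in four cases of five, with -1.5 kcal/mol as its median; the step told here lies inside that range. The rule to carry over: electronic barrier less 1.5 kcal/mol gives the barrier with zero-point energy, within 1.0 kcal/mol for at least four in five counted steps. Checked on this step itself: 71.0 kcal/mol from the rule, 70.9 kcal/mol from the calculation, a distance of 0.1 kcal/mol, inside the margin.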